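Which groups sit on and next to the reacting atoms of `CN(C)C(=O)[CH2:6][CH2:1][S@@:5](C)=[O:8]>>CN(C)C(=O)[CH:6]=[CH2:1].C[S:5][OH:8]`? C6 is a methylene carbon joined to the carbonyl carbon of a dimethylamide group, and H6 is one of its two hydrogens. C1, a second methylene carbon, links C6 to S5. S5 bears a methyl group and O8, and it is drawn as a stereocentre.

As drawn, from left to right, this step is a sulfoxide syn elimination.

What is each molecule? The left side is one molecule, `CN(C)C(=O)CC[S@@](C)=O`, a sulfoxide with a three-atom chain from its sulfur to the amide carbonyl carbon. The right side is two molecules. One is `C=CC(=O)N(C)C`, an acrylamide with two methyl groups on nitrogen. The other is `CSO`, methanesulfenic acid.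

Which bonds are gone, and which are new? Two bonds break: C1-S5 and the C6-H6 bond. One bond forms: H6-O8, as H6 passes from C6 to O8. C6-C1 rises to a double bond, and S5-O8 drops to a single bond.

What sits at the reacting atoms on the right? C6 bears one hydrogen and the amide carbonyl carbon, and C1 is a terminal methylene end with two hydrogens. S5 is bonded to two atoms, the methyl carbon and O8, and it is a stereocentre no longer. O8 now carries the former H6.

A reaction energy is the difference between the separate, relaxed molecules of the two sides; one set of geometries, optimised at B3LYP-D3(BJ)/def2-SVP, serves both levels; the energies are electronic, in the gas phase. From B3LYP/def2-SVP to B3LYP-D3(BJ)/def2-SVP this step's reaction energy goes from 8.3 kcal/mol to 16.4 kcal/mol, a shift of +8.1 kcal/mol. Among the 87 steps counted for this class, the median shift is +7.5 kcal/mol, with eight of ten between +6.2 kcal/mol and +11.4 kcal/mol; this step, one of those counted, lies inside that span. As to a further step of the class, the reaction energy at B3LYP-D3(BJ)/def2-SVP is estimated as the one at B3LYP/def2-SVP plus 7.5 kcal/mol, usually to within 3.9 kcal/mol, as far as that span reaches from the median; that margin is on the change of level alone. For this step the rule yields 8.3 kcal/mol plus 7.5 kcal/mol, that is 15.8 kcal/mol, against 16.4 kcal/mol at B3LYP-D3(BJ)/def2-SVP, 0.6 kcal/mol away, inside the margin.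

How often such an estimate holds was counted on some computed cases of the class; for further cases it may hold less often.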